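Student: How high is the barrier when `[H]/N=C(/C)CC(N)C#C` falls apart into three molecules in a single step, and what does the transition state look like?

Start with what a forecaster could see, and what not. It had the drawn structures, the list of bonds that change, and the method and medium. It had no number of the calculation. The reaction is `C#[C:6][CH:7](N)[CH2:4]/[C:1](C)=[N:3]\[H]>>N[CH:7]=[CH2:4].C[C:1]#[N:3].C#[CH:6]`. Read off the drawing, the imine hydrogen H3 sits on N3, and N3 is doubly bonded to C1, which also bears a methyl group. C1 is joined to the methylene carbon C4, C4 to C7, and C7 carries the amino group and the alkyne carbon C6. The products are `[CH2:4]=[CH:7]N`, `C[C:1]#[N:3]` and `C#[CH:6]`. To get there, C6-H3 forms, while N3-H3, C4-C1 and C7-C6 break. The reacting atoms H3, N3, C1, C4, C7 and C6 close a ring of six atoms at the transition state.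

Now the reasoning from the structures alone. The forecaster pictured a cyclic fragmentation of the retro-ene type. The forecaster argued that the alkyne carbon should be a poor acceptor for the hydrogen, because a linear carbon would have to bend to take it up. It reasoned that the bond from C7 to that carbon should be a strong one to give up. The forecaster judged that turning the imine into a nitrile should pay back less than forming a carbonyl group would in related fragmentations. The forecaster thought that the amino group on C7 would help and that the cyclic array of electrons and the three stable fragments would keep the cost under that of a homolytic route. From this it expected a barrier above that of a plain retro-ene step. On the geometry, the forecaster expected both carbon-carbon bonds to be stretched yet still intact. It reasoned that C4-C1 should be the longer of the two, because nitrile formation would assist its cleavage, and that C7-C6 would break later as the hydrogen arrives. The saddle point was expected to lie midway along the path.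

Now to what the calculation gives, and we begin with the two carbon-carbon bonds. In the starting minimum the optimised structure has C4-C1 at 1.53 Å at the reactant end of the path and C7-C6 at 1.48 Å. At the saddle point the bond next to the imine carbon appears as C4-C1 at 1.74 Å at the transition state. For this distance, the forecast of 2.15 Å for C4-C1 is 0.41 Å longer than the calculated value. The bond to the alkyne carbon is found as C7-C6 at 2.41 Å. The forecast of 2.00 Å for C7-C6 is 0.41 Å shorter than the calculated value.

The hydrogen comes next. It is caught with N3-H3 at 1.42 Å and C6-H3 at 1.24 Å. The vibration that carries the molecule over the top has a single imaginary frequency of 667i cm-1, and N3-H3 makes up 51% of the stretching of the four forming and breaking bonds in the imaginary mode.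

To ask how much of each bond is left we need a convention: the charges are IAO charges and the bond orders are of Wiberg's kind, in the IAO basis, at B3LYP-D3(BJ)/def2-SVP. For the two carbon-carbon bonds, C7-C6 stands at 82% of its change in bond order at the transition state, whereas C4-C1 stands at 31% of its change in bond order. The forecast that C4-C1 would be the longer of the two and that C7-C6 would break later does not hold. For the hydrogen transfer, at the transition state, N3-H3 and C6-H3 are about equally far along. Over the whole set, on average the four forming and breaking bonds stand at 62% of their change in bond order at the transition state. As to where the saddle point lies on the path, the blind forecast that the transition state would be central does not hold: the saddle point is late.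

Last, your question about the height. A word on bookkeeping: energies are given in electronic energy at ωB97M-V/def2-TZVP//B3LYP-D3(BJ)/def2-SVP in the gas phase, unless something else is named, and a barrier is counted from the minimum at the reactant end of the path. The fragmentation has a reaction energy of 21.4 kcal/mol in electronic energy between the minima at the two ends of the path at ωB97M-V/def2-TZVP//B3LYP-D3(BJ)/def2-SVP in the gas phase. The climb to the saddle point comes out as a barrier in electronic energy above the minimum at the reactant end of the path at ωB97M-V/def2-TZVP//B3LYP-D3(BJ)/def2-SVP in the gas phase that comes to 75.3 kcal/mol. Set against that number, the blind forecast of 50.0 kcal/mol for the barrier in electronic energy above the minimum at the reactant end of the path at ωB97M-V/def2-TZVP//B3LYP-D3(BJ)/def2-SVP in the gas phase lies 25.3 kcal/mol under the calculated value.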